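`C[C@H:1]([O:5][CH:4]=[CH2:2])[C:8]#[C:9]c1ccccc1F`

Let us put the molecule on the board and look at what sits where. C1 carries a methyl group and a hydrogen, and it binds the ether oxygen O5 on one side and the alkyne carbon C8 on the other. The other alkyne carbon, C9, bears a fluorophenyl ring with its fluorine ortho to the alkyne. Beyond O5 we find a vinyl group, with C4 on the oxygen and C2 as its methylene end. The step we want to think through is `C[C@H:1]([O:5][CH:4]=[CH2:2])[C:8]#[C:9]c1ccccc1F>>C[CH:1]=[C:8]=[C:9](c1ccccc1F)[CH2:2][CH:4]=[O:5]`.

Reading across the arrow, we see C2-C9 form as a new bond while O5-C1 breaks. C4-O5 rises to a double bond and C1-C8 rises to a double bond, C2-C4 drops to a single bond, and the triple bond C8-C9 ends as a double bond of the allene. At the transition state the reacting atoms form a ring of six atoms: C1, O5, C4, C2, C9 and C8. The step drawn here, read from left to right, is a propargyl Claisen-type [3,3]-sigmatropic rearrangement to an allene. In the computed transition state, the group on the carbon losing its bond to oxygen is pseudo-axial: seen along the breaking bond, it lies nearer than that carbon's hydrogen to the carbon beyond the oxygen; the pseudo-equatorial arrangement was not computed, so this barrier is that of the pseudo-axial arrangement alone and is not shown to be the reaction's lowest.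

Now to what one would expect from the structures alone. The forecaster reasoned that the methyl group on C1 should stabilise the partial positive character developing there as the carbon-oxygen bond loosens. It reasoned that the fluorophenyl group should help delocalise the charge building at C9. The forecaster thought the breaking bond weaker than a typical ether bond because of its propargylic position. All this should bring the barrier somewhat below that of a plain aliphatic case. The forecaster argued that a true carbonyl and a strong new carbon-carbon bond should make the step strongly favourable. It expected the allene to give some of that back. It concluded that the step should be clearly exothermic.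

Now we need an energy, and we fix the terms first: barriers are counted from the reactant at its lowest located minimum; unless something else is named they are given in electronic energy, in the gas phase, at ωB97M-V/def2-TZVP//B3LYP-D3(BJ)/def2-SVP. For the saddle point, the calculation arrives at a 33.9 kcal/mol barrier in electronic energy above the reactant at its lowest located minimum at ωB97M-V/def2-TZVP//B3LYP-D3(BJ)/def2-SVP in the gas phase. On the height of that saddle point, the blind forecast of 27.0 kcal/mol for the barrier in electronic energy above the reactant at its lowest located minimum at ωB97M-V/def2-TZVP//B3LYP-D3(BJ)/def2-SVP in the gas phase came out 6.9 kcal/mol too low.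

Where else can the count start? The reactant end of the path is a minimum, and from it we write down a 31.8 kcal/mol barrier in electronic energy above the minimum at the reactant end of the path at ωB97M-V/def2-TZVP//B3LYP-D3(BJ)/def2-SVP in the gas phase.

Now we keep the geometries and change the level. On the geometries optimised at B3LYP-D3(BJ)/def2-SVP, the saddle point's and those of the minima on both sides, the barrier in electronic energy above the reactant at its lowest located minimum in the gas phase comes to 27.9 kcal/mol at B3LYP-D3(BJ)/def2-SVP, 27.1 kcal/mol at B3LYP-D3(BJ)/def2-TZVP, 35.0 kcal/mol at ωB97X-D/def2-SVP and 33.9 kcal/mol at ωB97M-V/def2-TZVP. We write two shifts beside these values. Set against B3LYP-D3(BJ)/def2-SVP, B3LYP-D3(BJ)/def2-TZVP//B3LYP-D3(BJ)/def2-SVP moves the barrier, counted from the reactant at its lowest located minimum, by 0.8 kcal/mol, which counts as about the same, both in electronic energy in the gas phase. And on the next line of the board, set against B3LYP-D3(BJ)/def2-SVP, ωB97X-D/def2-SVP//B3LYP-D3(BJ)/def2-SVP raises the barrier, counted from the reactant at its lowest located minimum, by 7.1 kcal/mol, both in electronic energy in the gas phase.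

Where does the step lead? The path ends with a -18.7 kcal/mol reaction energy in electronic energy between the minima at the two ends of the path at ωB97M-V/def2-TZVP//B3LYP-D3(BJ)/def2-SVP in the gas phase. The board also gets a -20.0 kcal/mol reaction energy in electronic energy between the minima at the two ends of the path at B3LYP-D3(BJ)/def2-SVP in the gas phase. We add a -17.4 kcal/mol reaction energy in electronic energy between the separate, relaxed molecules of the two sides at ωB97M-V/def2-TZVP//B3LYP-D3(BJ)/def2-SVP in the gas phase. The blind forecast of -17.0 kcal/mol for the reaction energy in electronic energy between the separate, relaxed molecules of the two sides at ωB97M-V/def2-TZVP//B3LYP-D3(BJ)/def2-SVP in the gas phase came out 0.4 kcal/mol too high, which counts as a hit.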